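The bonds in question are those of `N#Cc1cccc([C@H:5]2[CH2:8][CH:1]=[N:9]2)c1>>N#Cc1cccc(/[CH:5]=[N:9]/[CH:1]=[CH2:8])c1`: C8-C5 has to break, C8-C1 rises to a double bond, N9-C5 rises to a double bond, and C1-N9 drops to a single bond. No pair of atoms that is unbonded on the left becomes bonded on the right. The step drawn here, read from left to right, is a four-electron ring opening of a 1-azetine.

The reactant holds a four-membered ring. Going round it, C5 is joined to C8, C8 to C1, C1 to N9 by the double bond, and N9 back to C5. C5 carries one hydrogen and a benzene ring whose cyano group stands meta to the point of attachment. C8 is a methylene carbon, and C1 carries one hydrogen. In the product the same four atoms form an open chain, with the benzene ring on C5 at one end and C8 as a methylene group at the other. The cyano group and the benzene ring stay intact on both sides of the arrow, and neither holds a bond that changes.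

In what follows, by bond order is meant the Wiberg bond order in the IAO basis, by charge the IAO charge, at B3LYP-D3(BJ)/def2-SVP. The drawn structures leave several matters open. How long has C8-C5 become at the saddle point? How far have the other three bonds moved by then? Where does the saddle point lie between the two ends of the path? Does charge collect on either carbon of the breaking bond? How high is the climb, and where does the step end?

The optimised structures have C8-C5 measuring 1.57 Å at the reactant end of the path and C8-C5 measuring 2.10 Å at the transition state. The saddle point is marked by a single imaginary frequency of 650i cm-1. The breaking bond stands at a bond order of 0.57 for C8-C5 at the transition state, next to a bond order of 1.31 for C8-C1. The remaining two bonds of the ring show a bond order of 1.26 for N9-C5 and a bond order of 1.63 for C1-N9. C8-C5 has made 44% of its change in bond order. The transition state is central. The path runs in one stage.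

Now the charge on the two carbons of the breaking bond. The calculation has C8 with a charge of -0.29 e at the reactant end of the path and C5 with a charge of 0.01 e. Along the path these atoms come to C8 with a charge of -0.34 e at the transition state and C5 with a charge of 0.03 e.

That leaves the energy of the step. For what comes now, energies are given in electronic energy at M06-2X/def2-TZVP//B3LYP-D3(BJ)/def2-SVP in the gas phase, unless something else is named, and a barrier is counted from the minimum at the reactant end of the path. In the calculation, keeping the structures of the saddle point and of the minima on both sides as B3LYP-D3(BJ)/def2-SVP gave them, the barrier in electronic energy above the minimum at the reactant end of the path in the gas phase is 26.6 kcal/mol at B3LYP-D3(BJ)/def2-SVP, 25.2 kcal/mol at B3LYP-D3(BJ)/def2-TZVP, 28.5 kcal/mol at PBE0-D3(BJ)/def2-TZVP, 30.5 kcal/mol at ωB97M-V/def2-TZVP and 29.8 kcal/mol at M06-2X/def2-TZVP. As computed, going from the gas phase to the SMD (solvation model based on density) continuum model of acetonitrile at B3LYP-D3(BJ)/def2-SVP, in electronic energy, raises the barrier, counted from the reactant at its lowest located minimum, by 1.3 kcal/mol. The step closes with a reaction energy of -9.1 kcal/mol in electronic energy between the minima at the two ends of the path at M06-2X/def2-TZVP//B3LYP-D3(BJ)/def2-SVP in the gas phase.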